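`FC(F)(F)[C:6]#[C:4]C(F)(F)F.C[B:5](C)[Cl:9]`

Question: what is the barrier of the step below, when one saddle point can be quoted as several different numbers?

Each alkyne carbon, C4 and C6, carries a trifluoromethyl group, and the two are joined by a triple bond. In the other partner, B5 carries two methyl groups and Cl9. The reaction as drawn is `FC(F)(F)[C:6]#[C:4]C(F)(F)F.C[B:5](C)[Cl:9]>>C[B:5](C)/[C:6](C(F)(F)F)=[C:4](/C(F)(F)F)[Cl:9]`. The step drawn here, read from left to right, is a haloboration of an alkyne, boron and the halogen adding to one side over four centres. Read from the labels, C6-B5 forms, C4-Cl9 forms and B5-Cl9 breaks. Boron ends on C6 and chlorine on C4.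

Three questions are open. How high is the saddle point of this step? How does that height change from one kind of energy to the next? And what do other levels of theory give on the same geometries?

The setting, unless another is named: electronic energy, ωB97M-V/def2-TZVP//B3LYP-D3(BJ)/def2-SVP, the gas phase, with a barrier measured from the separated molecules. For the bare electronic energy the calculation finds a 21.2 kcal/mol barrier at ωB97M-V/def2-TZVP//B3LYP-D3(BJ)/def2-SVP in the gas phase, in electronic energy, above the separated molecules.

The next kind of energy includes the zero-point term, and the step then has a 22.0 kcal/mol barrier at ωB97M-V/def2-TZVP//B3LYP-D3(BJ)/def2-SVP in the gas phase, in electronic energy with zero-point energy, above the separated molecules. Enthalpy comes next, with a 21.5 kcal/mol barrier at ωB97M-V/def2-TZVP//B3LYP-D3(BJ)/def2-SVP in the gas phase, in enthalpy, above the separated molecules. Harmonic free energy brings a 35.2 kcal/mol barrier at ωB97M-V/def2-TZVP//B3LYP-D3(BJ)/def2-SVP in the gas phase, in free energy (harmonic, 1 atm), above the separated molecules. Set beside the electronic energy, the barrier, counted from the separated molecules, rises by 14.0 kcal/mol when free energy (harmonic, 1 atm) takes the place of electronic energy at B3LYP-D3(BJ)/def2-SVP in the gas phase.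

The treatment of low modes after Grimme gives each vibration an entropy between that of a harmonic oscillator and that of a free rotor, closer to the rotor the softer the vibration, while zero-point energy and enthalpy stay harmonic. With this treatment the step has a 35.2 kcal/mol barrier at ωB97M-V/def2-TZVP//B3LYP-D3(BJ)/def2-SVP in the gas phase, in free energy (low modes after Grimme, 1 atm), above the separated molecules.

The standard state is the remaining choice among the kinds of energy. In the harmonic treatment, the molar standard state brings a 33.3 kcal/mol barrier at ωB97M-V/def2-TZVP//B3LYP-D3(BJ)/def2-SVP in the gas phase, in free energy (harmonic, 1 M), above the separated molecules. With the low modes after Grimme, the same standard state brings a 33.3 kcal/mol barrier at ωB97M-V/def2-TZVP//B3LYP-D3(BJ)/def2-SVP in the gas phase, in free energy (low modes after Grimme, 1 M), above the separated molecules.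

Now the geometries stay as they are and the level of theory changes. Keeping the structures of the saddle point and of the minima on both sides as B3LYP-D3(BJ)/def2-SVP gave them, the barrier in electronic energy above the separated molecules in the gas phase is 17.4 kcal/mol at B3LYP-D3(BJ)/def2-SVP, 22.5 kcal/mol at B3LYP-D3(BJ)/def2-TZVP, 21.7 kcal/mol at M06-2X/6-311+G(d,p) and 21.2 kcal/mol at ωB97M-V/def2-TZVP. Two shifts against the level of the geometry stand beside these barriers. Set against B3LYP-D3(BJ)/def2-SVP, B3LYP-D3(BJ)/def2-TZVP//B3LYP-D3(BJ)/def2-SVP raises the barrier, counted from the separated molecules, by 5.1 kcal/mol; both barriers are in electronic energy in the gas phase. Set against B3LYP-D3(BJ)/def2-SVP, M06-2X/6-311+G(d,p)//B3LYP-D3(BJ)/def2-SVP raises the barrier, counted from the separated molecules, by 4.3 kcal/mol; both barriers are in electronic energy in the gas phase.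

The path ends at the product drawn above, with the new bonds to C6 and C4 in place. The step has a -14.8 kcal/mol reaction energy at B3LYP-D3(BJ)/def2-SVP in the gas phase, in electronic energy, between the minima at the two ends of the path. It also has a -14.8 kcal/mol reaction energy at ωB97M-V/def2-TZVP//B3LYP-D3(BJ)/def2-SVP in the gas phase, in electronic energy, between the minima at the two ends of the path.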